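Across `C[C:4]([CH3:8])=[CH:3][N-:5][N+:10]#[C:9]c1cccc([N+](=O)[O-])c1>>C[C:4](=[CH2:8])/[CH:3]=[N:5]\[N:10]=[CH:9]\c1cccc([N+](=O)[O-])c1`, the bond to be made is H8-C9 and the bond to be broken is H8-C8. The step drawn here, read from left to right, is a [1,6] shift of hydrogen from a methyl group, cis to the dipole on the far carbon of the vinyl group, to the nitrile carbon of an N-vinyl nitrile imine, giving an azine. This shift is one of two rival steps of this nitrile imine, and this calculation does not show it to beat the other, ring closure to a 4H-pyrazole. In the reactant, C9 carries a phenyl ring with a nitro group meta to the point of attachment. C9 is triply bonded to N10, which bears a formal positive charge. N10 is joined to N5, which bears a formal negative charge. N5 is joined to C3, a carbon with one hydrogen, and C3 is doubly bonded to C4. C4 holds two methyl groups; the carbon of one of them is C8, which bears H8 and two further hydrogens. The chain from C8 to C9 runs through C4, C3, N5 and N10. In the product, C9 bears the former H8 and the aryl ring, and N10-C9 drops from a triple to a double bond. C8 is a methylene end with two hydrogens, and C8-C4 rises to a double bond. C4-C3 drops to a single bond, and C3-N5 rises to a double bond. The product carries no formal charge on N5 or N10. As drawn, C4 and N10 stand cis across C3-N5, and N5 and the aryl ring stand trans across N10-C9. The zero of every barrier is the reactant at its lowest located minimum; a solvent model enters by single points alone, on the geometries optimised in the gas phase; the level is B3LYP-D3(BJ)/def2-SVP throughout, and the kind of energy is electronic. For this step the calculation gives a barrier of 24.9 kcal/mol in the gas phase and of 24.2 kcal/mol in a conductor-like polarizable continuum model of acetonitrile; that makes a shift of -0.7 kcal/mol. Looking at all 99 counted steps of this class, the barrier shifts by a median of -0.7 kcal/mol, in eight of ten steps by -1.1 kcal/mol to -0.3 kcal/mol; this step is one of the counted; it lies within that span. Should a further step of the class come up, the barrier in the conductor-like model of acetonitrile is estimated as the one in the gas phase less 0.7 kcal/mol; that estimate has a margin of 0.4 kcal/mol (so far does the span reach from its median); the margin speaks of the shift alone and leaves open whether the continuum model is right; with 0.4 kcal/mol of margin on 0.7 kcal/mol, eight cases of ten share the sign of the shift, while its size runs from -1.1 kcal/mol to -0.3 kcal/mol: which way is settled, how far is not. Put to this step, the rule gives 24.9 kcal/mol less 0.7 kcal/mol, or 24.2 kcal/mol: to the tenth the barrier computed in the conductor-like model of acetonitrile; with nothing taken off the gap would be 0.7 kcal/mol.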